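`C[c:10]1[n:7][n:2][cH:3][n:4][n:5]1.CC(C)(C)[C:6]#[CH:8]>>CC(C)(C)[C:6]1=[CH:8][C@@H:3]2[N:2]=[N:7][C@@:10]1(C)[N:5]=[N:4]2`

`C[c:10]1[n:7][n:2][cH:3][n:4][n:5]1.CC(C)[C:6]#[CH:8]>>CC(C)[C:6]1=[CH:8][C@H:3]2[N:2]=[N:7][C@:10]1(C)[N:5]=[N:4]2`

As drawn, from left to right, either reaction is a Diels-Alder reaction of an azine with an alkyne.

The two structures differ at one position, the group on C6: in the tert-butyl member that atom carries a carbon bearing three methyl groups, and in the isopropyl member a carbon bearing two methyl groups and a hydrogen. Everything else in the drawings is common to the two reactions. The azine is a six-membered ring of four nitrogen atoms and two carbon atoms, a tetrazine with a methyl group on C10 and a hydrogen on C3. The alkyne is terminal: C8 carries a hydrogen, and C6 is its internal carbon. Two bonds form, C10-C6 and C3-C8, and no atom leaves. The varied group sits directly on C6, an atom that gains a bond. C6-C8 becomes a double bond; C10-N5, C10-N7, N4-C3 and N2-C3 drop to single bonds; N5-N4 and N7-N2 rise to double bonds. Each product is a bicycle in which C3 and C10 are the bridgeheads, linked by three two-atom bridges: N7-N2, N5-N4 and C6-C8. All four nitrogen atoms remain in it, C10 keeps its methyl group and C3 its hydrogen.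

The zero of both barriers is the separated molecules; each structure is optimised at B3LYP-D3(BJ)/def2-SVP, and the harmonic frequencies are computed on it at the same level; two barriers that lie 1.0 kcal/mol or less apart count as too close to call; the barriers are given at B3LYP-D3(BJ)/def2-SVP, in the gas phase, all of them; 298.15 K and 1 atm, ideal gas, are the conditions of the free energies; from two separated molecules a barrier in free energy also counts the free motion that is lost when the two move as one at the saddle point, which the electronic energy leaves out. In electronic energy, the tert-butyl member has a barrier of 18.9 kcal/mol and the isopropyl member one of 14.4 kcal/mol, a gap of 4.5 kcal/mol with the isopropyl member as the lower. In free energy one finds a barrier of 33.6 kcal/mol for the tert-butyl member and of 30.3 kcal/mol for the isopropyl member, a gap of 3.3 kcal/mol with the isopropyl member as the lower. Between electronic energy and free energy the two barriers move by +14.7 kcal/mol (the tert-butyl member) and +15.9 kcal/mol (the isopropyl member): the gap (the isopropyl member's barrier less the tert-butyl member's) goes from -4.5 kcal/mol to -3.3 kcal/mol and so moves by 1.2 kcal/mol. With 100 pairs of 84 reactions of this class counted, the median size of a barrier's move is 13.5 kcal/mol, that of a gap's move 1.2 kcal/mol; 1.8 kcal/mol or less is the move of eight gaps in ten; where the gap is called in electronic energy, in 46 pairs, the order holds in free energy in 28, turns in 1 and is too close to call in 17; this pair is one of those counted. Where a further pair of the class comes in, the estimate of the gap in free energy is the gap in electronic energy, to within 1.8 kcal/mol in eight cases of ten; against a gap's 1.2 kcal/mol, a barrier's own median move is 13.5 kcal/mol: twice as much or more; the 1.8 kcal/mol comes from the spread of the gaps' moves and says nothing of the error of the harmonic treatment. For this pair the gap's move is 1.2 kcal/mol: within the 1.8 kcal/mol that covers eight cases of ten; the isopropyl member has the lower barrier in electronic energy and in free energy alike: the order holds.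

How often such an estimate holds was counted on some computed cases of the class; for further cases it may hold less often.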